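On seeing `CC[C:2]([CH:1]=[CH2:4])=[CH2:7].FC[CH:8]=[O:3]>>CC[C:2]1=[CH:1][CH2:4][C@@H:8](CF)[O:3][CH2:7]1`, the forecaster thought that the four-carbon diene would add across the carbon-oxygen double bond of the aldehyde. As drawn, from left to right, this step is a hetero-Diels-Alder reaction of a diene with a heterodienophile. Partner A is `[CH2:4]=[CH:1][C:2](=[CH2:7])CC`, which bears C1, C2, C4 and C7, and partner B is `[O:3]=[CH:8]CF`, which bears O3 and C8.

Read from the drawing, two bonds form, C4-C8 and C7-O3, and they close a ring of six atoms that holds O3 in the product. The double bond of that ring stands between C1 and C2, and C2 bears the ethyl group. C8 bears the fluoromethyl group and keeps one hydrogen. C4-C1 drops to a single bond, as do C2-C7 and C8-O3, while C1-C2 rises to a double bond.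

The forecaster reasoned that C8 would be the electrophilic end of the aldehyde, with the fluoromethyl group drawing electron density from it. It reasoned that O3 would be the nucleophilic end. The forecaster thought that the ethyl group would give C4 only weak help in its attack on the carbonyl carbon. Attachment of C8 to C4 and of O3 to C7 should therefore leave the carbon-carbon bond leading and the carbon-oxygen bond trailing. The forecaster expected C4-C8 to be noticeably shorter than C7-O3 at the transition state. The forecaster argued that the aldehyde lacked strong activation and that a two-molecule step would pay a full entropy penalty. It judged that both points should push the free-energy barrier upward. The forecaster pictured the two forming bonds as moderately formed on average, and it concluded that the transition state would be central.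

With the forecast laid out, the discussion can go item by item, starting from the geometry of the saddle point. The reacting atoms form a ring of six atoms there, and the shape is endo. In the optimised structure the new carbon-carbon contact shows a C4-C8 distance of 2.03 Å at the transition state, against a C4-C8 distance of 1.54 Å at the product end of the path. The blind forecast of 2.08 Å for C4-C8 at the transition state was 0.05 Å too long, which counts as a hit. For the carbon-oxygen contact the same structure has a C7-O3 distance of 2.07 Å, against a C7-O3 distance of 1.42 Å at the product end of the path. The blind forecast of 2.30 Å for C7-O3 at the transition state was 0.23 Å too long.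

The next question concerns the bonding, where bond orders are Wiberg bond orders in the IAO basis, at B3LYP-D3(BJ)/def2-SVP. At the saddle point the calculation assigns a C4-C8 bond order of 0.46 at the transition state and a C7-O3 bond order of 0.34. The bonds of the diene frame carry a C1-C2 bond order of 1.38, a C4-C1 bond order of 1.42 and a C2-C7 bond order of 1.47. The carbonyl bond of the aldehyde shows a C8-O3 bond order of 1.44. C4-C8 stands at 47% of its change in bond order, and C7-O3 stands at 35% of its change in bond order. The two forming bonds have made 41% of their change in bond order on average. A further measure is a synchronicity of 0.85 at the transition state. On the look of the transition state, the blind forecast that the transition state would be central holds: this is a central transition state.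

The motion across the saddle point appears as a single imaginary frequency of 537i cm-1. C4-C8 makes up 64% of the stretching of the two forming bonds in the imaginary mode, and C7-O3 makes up 36% of the stretching of the two forming bonds in the imaginary mode. The path has a single stage.

The separated molecules also have frontier orbitals to compare. The calculation gives the HOMO of partner A at -6.4 eV at B3LYP-D3(BJ)/def2-SVP and the LUMO of partner A at -0.8 eV at B3LYP-D3(BJ)/def2-SVP. The orbitals of the aldehyde come next, with the HOMO of partner B at -7.5 eV at B3LYP-D3(BJ)/def2-SVP and the LUMO of partner B at -1.3 eV at B3LYP-D3(BJ)/def2-SVP. The gap from the HOMO of partner B to the LUMO of partner A at B3LYP-D3(BJ)/def2-SVP, 6.7 eV, is larger than the gap from the HOMO of partner A to the LUMO of partner B at B3LYP-D3(BJ)/def2-SVP, 5.1 eV.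

Energies are the remaining question, and unless something else is named, barriers are counted from the separated molecules and given in free energy (harmonic, 1 atm), in the gas phase, at ωB97M-V/def2-TZVP//B3LYP-D3(BJ)/def2-SVP. Across the step as drawn the calculation arrives at a reaction energy that comes to -11.5 kcal/mol between the separate, relaxed molecules of the two sides, in free energy (harmonic, 1 atm) at ωB97M-V/def2-TZVP//B3LYP-D3(BJ)/def2-SVP in the gas phase. Reaching the saddle point costs each partner distortion, and the electronic distortion energy of partner A at B3LYP-D3(BJ)/def2-SVP in the gas phase, 25.2 kcal/mol, is larger than that of partner B, 13.9 kcal/mol. Set against this distortion is an electronic interaction energy of -23.0 kcal/mol between the two distorted partners at the transition state at B3LYP-D3(BJ)/def2-SVP in the gas phase. The 25.2 kcal/mol of electronic energy to distort partner A, the 13.9 kcal/mol of electronic energy to distort partner B and the electronic interaction energy of -23.0 kcal/mol between them add up to the barrier of 16.1 kcal/mol in electronic energy above the separated molecules at B3LYP-D3(BJ)/def2-SVP in the gas phase. Turning to free energy, the computed climb is a barrier of 38.4 kcal/mol above the separated molecules, in free energy (harmonic, 1 atm) at ωB97M-V/def2-TZVP//B3LYP-D3(BJ)/def2-SVP in the gas phase. The blind forecast of 33.0 kcal/mol for the barrier in free energy (harmonic, 1 atm) above the separated molecules at ωB97M-V/def2-TZVP//B3LYP-D3(BJ)/def2-SVP in the gas phase was 5.4 kcal/mol too low.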